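What did the forecaster have in hand? Only the drawn reaction `C[N:8](C)[CH2:6][NH:1][OH:2]>>C[N:8](C)[NH:1][CH2:6][OH:2]`, the list of bonds that change, and the method to be used. It had no energy, no length and no bond order of the saddle point.

The drawing itself says this. In `C[N:8](C)[CH2:6][NH:1][OH:2]` the dimethylamino nitrogen N8 is bonded to the methylene carbon C6, and C6 to N1, which carries the hydroxyl oxygen O2. In `C[N:8](C)[NH:1][CH2:6][OH:2]` the two substituents have changed places. N8-N1 forms and C6-O2 forms. C6-N8 breaks and N1-O2 breaks. No hydrogen changes its partner. The reacting atoms form a ring of four atoms at the transition state.

The forecaster reasoned that a double shift through so small a ring would suffer from poor overlap, so the barrier should be high compared with ordinary polar additions. It thought that lone pairs on the two nitrogens could ease the cost somewhat. The forecaster expected energy to be released, since a weak nitrogen-oxygen bond would be traded for a stronger carbon-oxygen bond. That release should pull the saddle point toward the reactant side, the forecaster argued, while the need for the new bonds to be substantially formed should push it back toward balance. The forecaster concluded that the geometry would be central, with both breaking bonds stretched.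

What has to be known about the breaking bonds is where each starts and where it stands at the top. The optimised structures have C6-N8 measuring 1.43 Å at the reactant end of the path and C6-N8 measuring 1.69 Å at the transition state. The forecast of 2.00 Å for C6-N8 was 0.31 Å too long. The other breaking bond appears as N1-O2 measuring 1.41 Å at the reactant end of the path and then as N1-O2 measuring 2.12 Å at the transition state. On this second stretch, the forecast of 1.90 Å for N1-O2 was 0.22 Å too short. The forming contacts at the same point are N8-N1 measuring 1.79 Å and C6-O2 measuring 2.02 Å.

Lengths alone do not tell how far a bond has changed, and a convention is needed: charges are IAO charges and bond orders are Wiberg bond orders in the IAO basis, at B3LYP-D3(BJ)/def2-SVP. By that count, N1-O2 has made 73% of its change in bond order at the transition state, and C6-N8 has made 41% of its change in bond order. For the forming pair, N8-N1 has made 57% of its change in bond order, and C6-O2 has made 27% of its change in bond order. How even is the exchange? The analysis assigns a synchronicity of 0.79 at the transition state, and the four forming and breaking bonds have made 49% of their change in bond order on average at the transition state. As to where the saddle point lies: the blind forecast that the transition state would be central holds: the saddle point is central.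

Is this point a true saddle, and does the path pause anywhere? It carries a single imaginary frequency of 887i cm-1, and the path runs in one stage.

How high is it, and counted from where? The convention is this: the level is ωB97M-V/def2-TZVP//B3LYP-D3(BJ)/def2-SVP in the gas phase and the energies are given in electronic energy, unless something else is named; a barrier is counted from the minimum at the reactant end of the path. The end points of the path are separated by a reaction energy of -15.0 kcal/mol in electronic energy between the minima at the two ends of the path at ωB97M-V/def2-TZVP//B3LYP-D3(BJ)/def2-SVP in the gas phase. Does the height depend on the functional? One check on the same geometries is a barrier of 74.9 kcal/mol in electronic energy above the minimum at the reactant end of the path at B3LYP-D3(BJ)/def2-SVP in the gas phase. Another is a barrier of 79.9 kcal/mol in electronic energy above the minimum at the reactant end of the path at M06-2X/def2-TZVP//B3LYP-D3(BJ)/def2-SVP in the gas phase. The reference method returns a barrier of 76.8 kcal/mol in electronic energy above the minimum at the reactant end of the path at ωB97M-V/def2-TZVP//B3LYP-D3(BJ)/def2-SVP in the gas phase. The blind forecast of 45.0 kcal/mol for the barrier in electronic energy above the minimum at the reactant end of the path at ωB97M-V/def2-TZVP//B3LYP-D3(BJ)/def2-SVP in the gas phase was 31.8 kcal/mol too low.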